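Question: for the cycloaddition `CC/[CH:7]=[CH:6]/[CH:2]=[CH2:1].N#C/[CH:9]=[CH:4]/C#N>>CC[C@@H:7]1[CH:6]=[CH:2][CH2:1][C@H:9](C#N)[C@H:4]1C#N`, how high is the barrier at the level of the geometries, and what do the other levels give for the same saddle point?

Start with the groups as drawn. The diene `CC/[CH:7]=[CH:6]/[CH:2]=[CH2:1]` carries an ethyl group on C7, while C1 is an unsubstituted methylene end; C2 and C6 are the inner carbons and each bears one hydrogen. The partner `N#C/[CH:9]=[CH:4]/C#N` has a cyano group on C9 and another on C4, placed trans across the double bond. In the product `CC[C@@H:7]1[CH:6]=[CH:2][CH2:1][C@H:9](C#N)[C@H:4]1C#N` the ethyl-bearing C7 is joined to C4, and the methylene C1 is joined to C9.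

From these drawings the bond changes can be read off. C1-C9 forms and C7-C4 forms, so a ring closes. C1-C2 drops to a single bond, C6-C7 drops to a single bond and C9-C4 drops to a single bond, while C2-C6 rises to a double bond. At the saddle point the reacting atoms form a ring of six atoms: C1, C2, C6, C7, C4 and C9.

Two things are open. How high is the saddle point above the two molecules, and how does that number depend on the level named with it? The saddle point and the minima on both sides were optimised at B3LYP-D3(BJ)/def2-SVP; every other level is a single point on those geometries. On conventions, barriers are counted from the separated molecules; unless something else is named they are given in electronic energy, in the gas phase, at B3LYP-D3(BJ)/def2-SVP.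

For the geometry's own level the answer is a barrier of 8.9 kcal/mol in electronic energy above the separated molecules at B3LYP-D3(BJ)/def2-SVP in the gas phase. Beside it stands a reaction energy in electronic energy between the separate, relaxed molecules of the two sides at B3LYP-D3(BJ)/def2-SVP in the gas phase that comes to -42.8 kcal/mol.

Next comes the same functional name with the other basis set. The single points yield a barrier of 11.4 kcal/mol in electronic energy above the separated molecules at B3LYP-D3(BJ)/def2-TZVP//B3LYP-D3(BJ)/def2-SVP in the gas phase. As for the shift, set against B3LYP-D3(BJ)/def2-SVP, B3LYP-D3(BJ)/def2-TZVP//B3LYP-D3(BJ)/def2-SVP raises the barrier, counted from the separated molecules, by 2.5 kcal/mol, both in electronic energy in the gas phase. The two sides are separated by a reaction energy in electronic energy between the separate, relaxed molecules of the two sides at B3LYP-D3(BJ)/def2-TZVP//B3LYP-D3(BJ)/def2-SVP in the gas phase that comes to -36.5 kcal/mol.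

Now the two levels that share the next functional name, one basis set after the other. With the first of them the saddle point has a barrier of 10.6 kcal/mol in electronic energy above the separated molecules at M06-2X/6-31G(d)//B3LYP-D3(BJ)/def2-SVP in the gas phase. Here set against B3LYP-D3(BJ)/def2-SVP, M06-2X/6-31G(d)//B3LYP-D3(BJ)/def2-SVP raises the barrier, counted from the separated molecules, by 1.8 kcal/mol, both in electronic energy in the gas phase. With the second the result is a barrier of 11.4 kcal/mol in electronic energy above the separated molecules at M06-2X/6-311+G(d,p)//B3LYP-D3(BJ)/def2-SVP in the gas phase. For this level, set against B3LYP-D3(BJ)/def2-SVP, M06-2X/6-311+G(d,p)//B3LYP-D3(BJ)/def2-SVP raises the barrier, counted from the separated molecules, by 2.5 kcal/mol, both in electronic energy in the gas phase.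

One level remains. It assigns the step a barrier of 13.5 kcal/mol in electronic energy above the separated molecules at ωB97X-D/6-311+G(d,p)//B3LYP-D3(BJ)/def2-SVP in the gas phase. Finally, set against B3LYP-D3(BJ)/def2-SVP, ωB97X-D/6-311+G(d,p)//B3LYP-D3(BJ)/def2-SVP raises the barrier, counted from the separated molecules, by 4.6 kcal/mol, both in electronic energy in the gas phase. Outside that comparison, ωB97M-V/def2-TZVP, which benchmarks usually find more accurate, gives this step a barrier of 14.2 kcal/mol and a reaction energy of -47.3 kcal/mol on the same geometries.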